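On seeing these two alkenes, the forecaster thought of a concerted double hydrogen transfer, with both hydrogens in flight at once. Let us put the atoms on the board. Partner A is `[CH2:9]=[CH2:8]`, which bears H8, H9, C8 and C9, and partner B is `N/[C:2](O)=[C:4](\N)O`, which bears C2 and C4. Each of C2 and C4 carries one amino group and one hydroxy group. H8 leaves C8 for C4, and H9 leaves C9 for C2. So C8-H8 and C9-H9 break, and C4-H8 and C2-H9 form. C8-C9 rises to a triple bond, C4-C2 drops to a single bond, and the reacting atoms make a ring of six atoms at the transition state.

Now we walk through the reasoning from the structures alone. The forecaster reasoned that the amino and hydroxy groups would make C2 and C4 willing to accept hydrogens. It reasoned that turning a simple alkene into a triple bond would cost more than saturation on the other side would pay back, so the step should be uphill. The forecaster argued that each end of partner A should give up a strong vinylic carbon-hydrogen bond with no polar assistance, and that this should carry the barrier. The forecaster concluded that an uphill step should have a transition state resembling the products. It pictured C4-H8 and C2-H9 as already short, and it pictured C8-H8 and C9-H9 as already stretched past normal. The forecaster judged that position to be late.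

Let us turn to the calculation, and fix the convention before any height goes on the board. Unless something else is named, an energy here is an electronic energy at B3LYP-D3(BJ)/def2-SVP in the gas phase, and a barrier is counted from the separated molecules. How high is the saddle point? The calculation finds a barrier in electronic energy above the separated molecules at B3LYP-D3(BJ)/def2-SVP in the gas phase that comes to 60.9 kcal/mol. The blind forecast of 55.0 kcal/mol for the barrier in electronic energy above the separated molecules at B3LYP-D3(BJ)/def2-SVP in the gas phase came out 5.9 kcal/mol too low.

We can split that climb into the price of distorting each partner and what the two distorted partners give back to each other. The 93.8 kcal/mol of electronic energy to distort partner A, the 29.7 kcal/mol of electronic energy to distort partner B and the electronic interaction energy of -62.6 kcal/mol between them add up to the barrier of 60.9 kcal/mol in electronic energy above the separated molecules at B3LYP-D3(BJ)/def2-SVP in the gas phase. For the step as a whole, the computed energies give an 18.8 kcal/mol reaction energy in electronic energy between the separate, relaxed molecules of the two sides at B3LYP-D3(BJ)/def2-SVP in the gas phase.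

Next, the frontier orbitals of the two molecules. Partner B brings the HOMO of partner B at -4.8 eV, and partner A brings the LUMO of partner A at 0.1 eV. The gap from the HOMO of partner A to the LUMO of partner B, 8.5 eV, is larger than the gap from the HOMO of partner B to the LUMO of partner A, 5.0 eV. A word on terms before we count electrons: by bond order is meant the Wiberg bond order in the IAO basis, by charge the IAO charge. Partner B has given up 0.03 e of charge at the transition state, and partner A has taken up 0.03 e of charge at the transition state.

Now the four bonds to hydrogen, one at a time. Take the bond forming at C4: the path ends with C4-H8 measuring 1.10 Å at the product end of the path, and the optimised structure has C4-H8 measuring 1.17 Å at the transition state. The forecast of 1.40 Å for C4-H8 came out 0.23 Å too long.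

The same hydrogen is still attached to C8 on the other side. The path opens with C8-H8 measuring 1.09 Å at the reactant end of the path, and the saddle region of the calculation has C8-H8 measuring 1.78 Å at the transition state. The forecast of 1.45 Å for C8-H8 came out 0.33 Å too short.

Then the other hydrogen. H9 has C9-H9 measuring 1.27 Å and C2-H9 measuring 1.45 Å.

How far has each bond come? C4-H8 has made 79% of its change in bond order, and C8-H8 has made 80% of its change in bond order. On the H9 side, C2-H9 has made 40% of its change in bond order, and C9-H9 has made 41% of its change in bond order. Along the path C8-H8 and C4-H8 change together, and along the path C8-H8 changes before C9-H9. The carbon framework has a C8-C9 bond order of 2.37 at the transition state and a C4-C2 bond order of 1.03. Along the path the bonds change in one stage. On average the four forming and breaking bonds stand at 60% of their change in bond order at the transition state. The blind forecast that the transition state would be late holds: this is a late transition state. With the geometries unchanged, a better level, ωB97M-V/def2-TZVP, gives this step a barrier of 68.9 kcal/mol and a reaction energy of +13.5 kcal/mol.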